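`C[C:1]1=[C:5](Br)[C:8](=[O:3])[C:9](=[O:2])[O:7]1`

The bonds that have to be broken are O7-C9 and C9-C8, and the reaction that contains them is `C[C:1]1=[C:5](Br)[C:8](=[O:3])[C:9](=[O:2])[O:7]1>>C[C:1]([C:5](Br)=[C:8]=[O:3])=[O:7].[C-:9]#[O+:2]`. As drawn, from left to right, this step is a loss of carbon monoxide from a furan-2,3-dione to an alpha-oxoketene. The reactant is a five-membered ring of four carbons and one oxygen, running C1, C5, C8, C9, O7, with O7 bonded to both C1 and C9. C1 bears a methyl group and is joined to C5 by the one carbon-carbon double bond of the ring. C5 bears a bromine atom. C8 and C9 are neighbouring carbonyl carbons: C8 carries the oxygen O3, and C9 carries the oxygen O2. Both bonds that break end at C9, and they are the two ring bonds of that atom. Two bonds break and none forms between atoms that were apart in the reactant. C9 departs with O2 alone, and C9-O2 becomes the triple bond of carbon monoxide. The ring is gone from what remains, an open chain of the methyl group, C1, C5 and C8. In that chain, O7-C1 rises to a double bond, which makes C1 a ketone carbon that still bears the methyl group. C5-C1 drops to a single bond, and C8-C5 rises to a double bond. C5 keeps its bromine atom, and C8, now bonded to C5 and O3 alone, is the central carbon of a ketene.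

On geometries from B3LYP-D3(BJ)/def2-SVP throughout: electronic energies in the gas phase, with barriers from the reactant at its lowest located minimum. The barrier of this step: 30.3 kcal/mol at B3LYP-D3(BJ)/def2-SVP; 27.0 kcal/mol at B3LYP-D3(BJ)/def2-TZVP; the move, -3.3 kcal/mol. Over 219 steps of the class, computed alike, that change has a median of -3.4 kcal/mol; its middle eight tenths run from -4.3 kcal/mol to -2.9 kcal/mol: this step lies inside that span. A next step of this class computed alike: its barrier at B3LYP-D3(BJ)/def2-SVP plus the class's median, give or take 0.9 kcal/mol, is what to expect at B3LYP-D3(BJ)/def2-TZVP: it held in eight of ten or more of these steps. For this step too the sum came within the allowance: 26.9 kcal/mol, 0.1 kcal/mol from its barrier at B3LYP-D3(BJ)/def2-TZVP.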